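How high is the barrier of this step, and how much does the number change from one level of theory to another?

Let us go slowly and begin with the bonds, reading them off the reaction as drawn: `C[c:8]1c/[c:1]1=[N:6]/[C:9](C)(C)[CH3:2]>>C[C:9](C)=[CH2:2].C/[CH:8]=C/[C:1]#[N:6]`. One bond forms, C8-H2. Three bonds break: C2-H2, C9-N6 and C1-C8. C9-C2 rises to a double bond, and that gives the methylene end of the alkene `C=C(C)C`. C1-N6 is drawn double in the reactant and stands as the triple bond of the cyano group in `C/C=C/C#N`.

So the three-membered ring of `C[c:8]1c/[c:1]1=[N:6]/[C:9](C)(C)[CH3:2]` opens at C1-C8, the tert-butyl group leaves N6 as the alkene, and H2 passes from one of its methyl groups to C8, the ring carbon that bears a methyl group. At the saddle point, the reacting atoms C8, H2, C2, C9, N6 and C1 form a ring of six atoms. That saddle point and the minima on both sides were optimised at B3LYP-D3(BJ)/def2-SVP. The values at M06-2X/def2-TZVP and ωB97M-V/def2-TZVP are single points on those geometries.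

Your question therefore has three answers here, one for each level. Which way does the barrier shift at each of the other two levels, and by how much? What height does each level then give? What follows is electronic energy at B3LYP-D3(BJ)/def2-SVP in the gas phase wherever nothing else is named, with each barrier counted from the minimum at the reactant end of the path.

Take the shifts one at a time. Set against B3LYP-D3(BJ)/def2-SVP, M06-2X/def2-TZVP//B3LYP-D3(BJ)/def2-SVP raises the barrier, counted from the minimum at the reactant end of the path, by 9.5 kcal/mol, both in electronic energy in the gas phase. Next in line, set against B3LYP-D3(BJ)/def2-SVP, ωB97M-V/def2-TZVP//B3LYP-D3(BJ)/def2-SVP raises the barrier, counted from the minimum at the reactant end of the path, by 6.3 kcal/mol, both in electronic energy in the gas phase.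

Now for the heights themselves: on the geometries optimised at B3LYP-D3(BJ)/def2-SVP, the saddle point's and those of the minima on both sides, the barrier in electronic energy above the minimum at the reactant end of the path in the gas phase comes to 42.7 kcal/mol at B3LYP-D3(BJ)/def2-SVP, 52.2 kcal/mol at M06-2X/def2-TZVP and 49.0 kcal/mol at ωB97M-V/def2-TZVP.

What about the energy between the two ends of the path? The calculation has a reaction energy of -26.6 kcal/mol in electronic energy between the minima at the two ends of the path at B3LYP-D3(BJ)/def2-SVP in the gas phase. Beside it stands a reaction energy of -24.0 kcal/mol in electronic energy between the minima at the two ends of the path at M06-2X/def2-TZVP//B3LYP-D3(BJ)/def2-SVP in the gas phase. The remaining entry is a reaction energy of -27.2 kcal/mol in electronic energy between the minima at the two ends of the path at ωB97M-V/def2-TZVP//B3LYP-D3(BJ)/def2-SVP in the gas phase.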